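`[CoH:3]<-1(<-[C-]#[O+])(<-[P:1](C)(c2ccccc2)C)(<-[C-]#[O+])<-[CH:4](=[CH2:5]1)CO[C@H]1CCC([N+](=O)[O-])=C(N(C)Cc2ccc(nc2)Cl)N1C`

Your organic partner is an allyl ether, bound side-on to cobalt Co3 through its end alkene, C4 and C5. Beyond the ether oxygen lies a six-membered ring with a methylated ring nitrogen. A nitro group and an amino group sit on the carbon-carbon double bond of that ring, and the amino nitrogen bears a methyl and a chloropyridylmethyl group. Here is the step: `[CoH:3]<-1(<-[C-]#[O+])(<-[P:1](C)(c2ccccc2)C)(<-[C-]#[O+])<-[CH:4](=[CH2:5]1)CO[C@H]1CCC([N+](=O)[O-])=C(N(C)Cc2ccc(nc2)Cl)N1C>>[Co:3](<-[P:1](C)(C)c1ccccc1)([C@@H:4]([CH3:5])CO[C@H]1CCC([N+](=O)[O-])=C(N(Cc2cnc(cc2)Cl)C)N1C)(<-[C-]#[O+])<-[C-]#[O+]`.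

What happens here is a hydride shift from cobalt to the end carbon of a bound alkene.

What sits on the metal? In the starting complex Co3 holds dimethylphenylphosphine and two carbon monoxide ligands. Besides these, you find H3 bonded directly to Co3, and the alkene completes the set.

The neural network potential OrbMol v2 produced both energies and geometries; OrbMol v2 was fitted to ωB97M-V/def2-TZVPD, and a small network taught at this level on similar steps corrected geometries and energies alike.

Which atoms move? Keep your eye on H3, C5 and Co3 from here on. C5-H3 forms while Co3-H3 and Co3-C5 turn into an agostic contact. In the end structure, C4 is bonded to Co3 and C5 has become a methyl group carrying the former H3. The phosphine and both carbon monoxide ligands stay on the metal, and the ring with its nitro, amino and pyridine groups stays untouched.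

What does the drawing leave open? First, how does the alkene lie against the hydride? The alkene starts lined up with the bond from Co3 to H3. Second, what becomes of the phosphine's place on the metal? On Co3, P1 starts opposite H3, and at the end it stands beside H3. Were other placings of the ligands tried? One arrangement of the ligands was computed. What about the spin state? The complex was taken as a singlet throughout. And is the end structure as bare as it looks? At the end H3 and C5 are held by Co3 in an agostic contact that is not drawn.

Now let the geometry speak, and follow the hydrogen first. What does the bond to the metal do? Co3-H3 passes from 1.47 Å at the start to 1.49 Å at the saddle point and to 1.76 Å at the end. And the bond it makes? C5-H3 is 1.63 Å in the transition state and 1.16 Å at the end. How does the metal keep hold of the end carbon? Co3-C5 comes to 2.11 Å at the saddle point, against 2.18 Å at the start and 2.21 Å at the end. What of the alkene itself? C4-C5 is 1.36 Å at the start, 1.40 Å at the saddle and 1.50 Å at the end, and Co3-C4 is 2.09 Å in the transition state and 1.95 Å at the end. Which angles frame the moving hydrogen? The angle C4-Co3-H3 is 89° at the saddle point, and the angle Co3-H3-C5 is 85° in the transition state. Does the phosphine stay attached? Co3-P1 runs from 2.20 Å through 2.18 Å in the transition state to 2.22 Å.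

What does the step cost? Counting starts at the starting minimum, in gas-phase electronic energy. You pay a barrier that comes to 2.3 kcal/mol. A single initial conformer underlies the barrier. And what lies on the far side? The second minimum sits 9.6 kcal/mol below the first, and you read 11.9 kcal/mol for the reverse step.

How much weight can these figures carry? One barrier of the step, forward or back, lies near the error of the method. What is left out of them? The electronic energies hold no zero-point energy, and a hydrogen moves in this step. What lies around this step? Just this step of the cycle was computed. And the rest of the molecule? No other reactive group of the molecule was examined. Which carbon ends on cobalt was set by the drawing and not found by the calculation.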